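`CC(=O)[CH:6]=[N+:7]=[N-:3].C[C:5]([N+](=O)[O-])=[CH2:9]`

Five atoms carry the change at the saddle point: C6, N7 and N3 of one molecule, C5 and C9 of the other, and they form a ring of five atoms there, with the acetyl carbonyl group s-cis to the C6-N7 double bond. The first molecule is `CC(=O)[CH:6]=[N+:7]=[N-:3]`, in which the acetyl group stands on C6 and the chain ends at N3, drawn with a formal negative charge next to the positive N7. The second is `C[C:5]([N+](=O)[O-])=[CH2:9]`, whose C5 bears a methyl and a nitro group, while C9 is an unsubstituted methylene end. As drawn, C6-C9 forms and N3-C5 forms, and C9-C5 drops to a single bond, as does C6-N7. The result is `CC(=O)[C@@H:6]1[N:7]=[N:3][C@@:5](C)([N+](=O)[O-])[CH2:9]1`, a heterocycle in which the nitro-bearing carbon is bonded to nitrogen.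

The saddle point and the minima on both sides of it were optimised at B3LYP-D3(BJ)/def2-SVP in the gas phase; each other level enters as a single point on those structures. What remains open is a matter of numbers. How high is the barrier at the geometry's own level, and what do the other two levels give for the same step? How is the reaction energy described by each?

A convention comes before any value: energies are given in electronic energy at B3LYP-D3(BJ)/def2-SVP in the gas phase, unless something else is named, and a barrier is counted from the separated molecules. For the approach of the two molecules, the barrier in electronic energy above the separated molecules in the gas phase, always with the saddle point and the minima on both sides as optimised at B3LYP-D3(BJ)/def2-SVP, comes to 11.1 kcal/mol at B3LYP-D3(BJ)/def2-SVP, 17.7 kcal/mol at B3LYP/6-31G(d) and 10.0 kcal/mol at PBE0-D3(BJ)/def2-SVP.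

The reaction energies are taken in the same order. At the level of the optimisation, ring closure comes with a reaction energy of -26.2 kcal/mol in electronic energy between the separate, relaxed molecules of the two sides at B3LYP-D3(BJ)/def2-SVP in the gas phase. The second level yields a reaction energy of -21.4 kcal/mol in electronic energy between the separate, relaxed molecules of the two sides at B3LYP/6-31G(d)//B3LYP-D3(BJ)/def2-SVP in the gas phase. The third assigns a reaction energy of -34.1 kcal/mol in electronic energy between the separate, relaxed molecules of the two sides at PBE0-D3(BJ)/def2-SVP//B3LYP-D3(BJ)/def2-SVP in the gas phase.

The differences between the barriers can now be stated for this saddle point alone. For the one, set against B3LYP-D3(BJ)/def2-SVP, B3LYP/6-31G(d)//B3LYP-D3(BJ)/def2-SVP raises the barrier, counted from the separated molecules, by 6.6 kcal/mol, both in electronic energy in the gas phase. For the other, set against B3LYP-D3(BJ)/def2-SVP, PBE0-D3(BJ)/def2-SVP//B3LYP-D3(BJ)/def2-SVP lowers the barrier, counted from the separated molecules, by 1.1 kcal/mol, both in electronic energy in the gas phase.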